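In the reactant `C[C@H:2]([CH2:9][N:3](C)C)[O:5]O` two neighbouring carbons each carry one heteroatom. C2 is a secondary carbon that bears a methyl group and the hydroperoxy oxygen O5. C9 is a methylene carbon that bears the dimethylamino nitrogen N3. In the product `C[C@@H](COO)N(C)C` the two substituents have changed places, and nothing is added to or taken from the molecule. The labelled equation `C[N:3](C)[CH2:9][C@@H:2](C)[O:5]O>>C[N:3](C)[C@@H:2](C)[CH2:9][O:5]O` names the four bonds concerned. C2-N3 forms and C9-O5 forms. C2-O5 breaks and C9-N3 breaks. The reacting atoms C2, N3, C9 and O5 make up a ring of four atoms at the transition state.

From the structures alone, the forecaster reasoned that the lone pair on nitrogen is the only strong nucleophile in the molecule. It reasoned further that the bond from carbon to the hydroperoxy oxygen is the weakest and most polarisable of the four. The nitrogen would therefore lean toward C2 and push O5 off, giving a nitrogen bridge across the two carbons with the oxygen only weakly attached. The oxygen was expected to swing over to C9 afterwards, so C2-N3 should change before C9-O5. The forecaster pictured a path in two stages over a single saddle point: nitrogen attack with departure of oxygen, then migration of oxygen with release of nitrogen from C9. The forecaster judged that the exchange is nearly symmetric in its bonding and close to thermoneutral, so the transition state should be central. The forecaster thought that separating charge with no solvent around is costly, and its value for the barrier should reflect that cost.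

Two conventions come before the numbers. For the energies, the level is B3LYP-D3(BJ)/def2-SVP in the gas phase and the energies are given in electronic energy, unless something else is named; a barrier is counted from the minimum at the reactant end of the path. For the bonds, the bond orders are of Wiberg's kind, in the IAO basis.

The path is now followed from the reactant end. The thing to look at near the start of the stretch is where O5 stands relative to C2 and where N3 stands relative to its two carbons: at 2% of the stretch of the path in which the bonds change the electronic energy at B3LYP-D3(BJ)/def2-SVP in the gas phase is 26.6 kcal/mol above the minimum at the reactant end of the path, with C2-N3 at 2.26 Å (bond order 0.06), C9-O5 at 2.43 Å (0.01), C2-O5 at 1.72 Å (0.79), C9-N3 at 1.44 Å (0.98).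

The next place to inspect is the top of the profile. As to its position, the transition state lies at 50% of the stretch of the path in which the bonds change. The four bonds of the ring are read there one by one, the two at C2 and then the two at C9: at 50% of the stretch of the path in which the bonds change the electronic energy at B3LYP-D3(BJ)/def2-SVP in the gas phase is 79.3 kcal/mol above the minimum at the reactant end of the path, with C2-N3 at 1.68 Å (bond order 0.67), C9-O5 at 2.34 Å (0.10), C2-O5 at 2.42 Å (0.11), C9-N3 at 1.56 Å (0.79). Among the bonds at the saddle point, at the transition state, C2-O5 is further along than C2-N3, and C2-N3 is further along than C9-N3 at the transition state.

What do the four bonds do over the whole stretch? On the side of C2, C2-O5 reaches half of its change at 26% of the stretch of the path in which the bonds change, and C2-N3 reaches half of its change at 40% of that stretch. On the side of C9, C9-N3 reaches half of its change at 68% of that stretch, and C9-O5 reaches half of its change at 76% of that stretch.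

The forecast can now be set against these results. On the sequence of the two new bonds: the blind forecast that C2-N3 would change before C9-O5 along the path holds: along the path C2-N3 changes before C9-O5. The forecast that the path would run in two stages does not hold: along the path the bonds change in one stage. Concerning the place of the saddle point, the forecast that the transition state would be central holds: judged by how far the bond changes have come, the transition state is central.

There remains the height of the climb. The geometry's own level yields a barrier of 79.3 kcal/mol in electronic energy above the minimum at the reactant end of the path at B3LYP-D3(BJ)/def2-SVP in the gas phase. A single-point refinement on the same geometries gives a barrier of 75.1 kcal/mol in electronic energy above the minimum at the reactant end of the path at ωB97M-V/def2-TZVP//B3LYP-D3(BJ)/def2-SVP in the gas phase. For the energy, the blind forecast of 46.0 kcal/mol for the barrier in electronic energy above the minimum at the reactant end of the path at B3LYP-D3(BJ)/def2-SVP in the gas phase came out 33.3 kcal/mol too low.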